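Note to self: read the reacting carbons off the drawing. In the alkene `COC[C:9](C)=[CH2:7]`, C9 carries a methyl group and a methoxymethyl group, and C7 is a methylene end with two hydrogens. In the pyrone `O=c1o[cH:5][cH:2][cH:6][cH:1]1`, C5 carries one hydrogen and is bonded to the ring oxygen, while C1 carries one hydrogen and is bonded to the carbonyl carbon. C2 and C6 lie between them, each with one hydrogen. The whole step as drawn: `O=c1o[cH:5][cH:2][cH:6][cH:1]1.COC[C:9](C)=[CH2:7]>>COC[C@@:9]1(C)[C@@H:5]2OC(=O)[C@@H:1]([CH:6]=[CH:2]2)[CH2:7]1`. The step drawn here, read from left to right, is a Diels-Alder reaction of a 2-pyrone with an alkene. The pairing is C1 with C7 and C5 with C9: C1-C7 forms and C5-C9 forms. C7-C9 drops to a single bond. C1-C6 and C2-C5 each drop to a single bond, and C6-C2 rises to a double bond. New in the product is a six-membered carbocycle through C1, C6, C2, C5, C9 and C7, bridged between C1 and C5 by the ester link. C5 now bears C9, C1 bears C7, and C9 is a quaternary centre. Electronic energies in the gas phase, barriers from the separated molecules; both levels on geometries from B3LYP-D3(BJ)/def2-SVP. This step's barrier is 14.5 kcal/mol at B3LYP-D3(BJ)/def2-SVP and 19.4 kcal/mol at ωB97M-V/def2-TZVP: it moves by +4.9 kcal/mol. Its class, 180 steps computed alike, has a median of +4.7 kcal/mol for that change, with eight of ten from +3.9 kcal/mol to +6.2 kcal/mol: this step lies inside that span. What carries over to a next step computed alike is the barrier at B3LYP-D3(BJ)/def2-SVP plus the class's median, with an allowance of 1.5 kcal/mol, as an estimate of the barrier at ωB97M-V/def2-TZVP: of the steps counted, eight of ten or more bear that out. This step's own two misses: 4.9 kcal/mol with nothing added, 0.2 kcal/mol with the median added (19.2 kcal/mol against 19.4 kcal/mol); the second is within the allowance. This step is not among the 180 steps counted.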